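Student: How high is the barrier of this step, and how far does the number differ from one level of theory to another?

Tutor: Begin with the groups around the reacting atoms in `C/[N+:4]([O-:7])=[CH:1]/c1ccccc1F.FC(F)(F)OC[C:6]#[CH:9]>>C[N:4]1[O:7][C:6](COC(F)(F)F)=[CH:9][C@@H:1]1c1ccccc1F`. C1 carries one hydrogen and a phenyl ring with a fluorine on the carbon next to the point of attachment. C1 is double-bonded to N4, which bears a methyl group and the formal positive charge. O7, on N4, bears the formal negative charge. On the other partner, C9 is the alkyne end with its hydrogen, and C6 carries a methylene group that leads on to the trifluoromethoxy group.

The step drawn here, read from left to right, is a 1,3-dipolar cycloaddition of a nitrone to an alkyne.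

C1-C9 forms, O7-C6 forms too, C1-N4 drops to a single bond, and C6-C9 drops from a triple to a double bond. The drawn product has a five-membered ring made up of N4, O7, C6, C9 and C1. At the saddle point, the reacting atoms form a ring of five atoms as well.

The saddle point and the minima on both sides were optimised at B3LYP-D3(BJ)/def2-SVP, and each other level is a single point on those structures. So what stands open? How high is the barrier at each level, and how far apart are those numbers?

Unless the sentence names something else, read every energy as electronic energy at B3LYP-D3(BJ)/def2-SVP in the gas phase and every barrier as measured from the separated molecules. The calculation gives a barrier of 7.7 kcal/mol in electronic energy above the separated molecules at B3LYP-D3(BJ)/def2-SVP in the gas phase. The first single-point level has a barrier of 11.5 kcal/mol in electronic energy above the separated molecules at M06-2X/6-311+G(d,p)//B3LYP-D3(BJ)/def2-SVP in the gas phase. The second one has a barrier of 14.4 kcal/mol in electronic energy above the separated molecules at ωB97X-D/def2-TZVP//B3LYP-D3(BJ)/def2-SVP in the gas phase.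

Now the far end of the path, the product. On the geometry's own terms, the step has a reaction energy that comes to -46.8 kcal/mol in electronic energy between the separate, relaxed molecules of the two sides at B3LYP-D3(BJ)/def2-SVP in the gas phase. The first single point puts down a reaction energy that comes to -47.9 kcal/mol in electronic energy between the separate, relaxed molecules of the two sides at M06-2X/6-311+G(d,p)//B3LYP-D3(BJ)/def2-SVP in the gas phase. The second shows a reaction energy that comes to -46.2 kcal/mol in electronic energy between the separate, relaxed molecules of the two sides at ωB97X-D/def2-TZVP//B3LYP-D3(BJ)/def2-SVP in the gas phase.

What, then, is the size of each shift in the barrier? Take the two single points in the same order. For the first, in electronic energy in the gas phase, the change from B3LYP-D3(BJ)/def2-SVP to M06-2X/6-311+G(d,p)//B3LYP-D3(BJ)/def2-SVP raises the barrier, counted from the separated molecules, by 3.8 kcal/mol. For the second, in electronic energy in the gas phase, the change from B3LYP-D3(BJ)/def2-SVP to ωB97X-D/def2-TZVP//B3LYP-D3(BJ)/def2-SVP raises the barrier, counted from the separated molecules, by 6.7 kcal/mol.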